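Let us put the step on the board and name its bonds: in `CC(C)C[C:6]1([C:5](=[O:7])[N-:3][Br:2])CC1>>CC(C)C[C:6]1([N:3]=[C:5]=[O:7])CC1.[Br-:2]`, C6-N3 forms, C6-C5 breaks and N3-Br2 breaks. The step drawn here, read from left to right, is a Hofmann rearrangement of an N-haloamide anion to an isocyanate and a halide ion.

Let us read the drawing slowly. The reactant has a three-membered carbon ring, and one ring carbon carries both a branched alkyl chain and the carbonyl group. That ring carbon is C6, and on the left side it holds C5. The formal negative charge stands on N3, which also holds Br2. Only one molecule goes in on the left. On the right, the negative charge has gone to the free halide ion, N3 is attached to C6, and C5-N3 rises to a double bond.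

So what do we write down when a colleague asks for the barrier of this saddle point? From which point on the path do we count? And what becomes of the figure when we keep the geometries and change the level?

We agree on terms first: the setting, unless another is named: electronic energy, ωB97M-V/def2-TZVP//B3LYP-D3(BJ)/ma-def2-SVP (with p functions on hydrogen), a conductor-like polarizable continuum model of water, with a barrier measured from the reactant at its lowest located minimum; the geometries were optimised in that medium too. In those terms, the saddle point carries a 17.7 kcal/mol barrier in electronic energy above the reactant at its lowest located minimum at ωB97M-V/def2-TZVP//B3LYP-D3(BJ)/ma-def2-SVP (with p functions on hydrogen) in a conductor-like polarizable continuum model of water.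

Counting can also start elsewhere. The path has a minimum of its own at the reactant end, and that minimum is a starting point in its own right. Beside the first figure we write a 17.7 kcal/mol barrier in electronic energy above the minimum at the reactant end of the path at ωB97M-V/def2-TZVP//B3LYP-D3(BJ)/ma-def2-SVP (with p functions on hydrogen) in a conductor-like polarizable continuum model of water.

Now we leave every structure where it is and turn to the level, the second thing on our board. With the saddle point and the minima on both sides kept as optimised at B3LYP-D3(BJ)/ma-def2-SVP (with p functions on hydrogen), the barrier in electronic energy above the reactant at its lowest located minimum in a conductor-like polarizable continuum model of water comes to 13.9 kcal/mol at B3LYP-D3(BJ)/ma-def2-SVP (with p functions on hydrogen), 13.1 kcal/mol at B3LYP-D3(BJ)/def2-TZVP, 17.4 kcal/mol at M06-2X/def2-TZVP, 15.9 kcal/mol at PBE0-D3(BJ)/def2-TZVP and 17.7 kcal/mol at ωB97M-V/def2-TZVP.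

Last, we look at where the step leads. The right side of the board holds the isocyanate and the halide ion. We have a reaction energy of -44.3 kcal/mol in electronic energy between the minima at the two ends of the path at B3LYP-D3(BJ)/ma-def2-SVP (with p functions on hydrogen) in a conductor-like polarizable continuum model of water. We also have a reaction energy of -41.0 kcal/mol in electronic energy between the minima at the two ends of the path at ωB97M-V/def2-TZVP//B3LYP-D3(BJ)/ma-def2-SVP (with p functions on hydrogen) in a conductor-like polarizable continuum model of water.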